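Which groups sit on or next to the reacting atoms of `C/[N+:7]([O-:5])=[CH:4]/C1CC1.NC(=O)[CH:2]=[CH2:6]>>C[N:7]1[O:5][C@H:2](C(N)=O)[CH2:6][C@H:4]1C1CC1`? As drawn, from left to right, this step is a 1,3-dipolar cycloaddition of a nitrone to an alkene.

What does the nitrone carry? In `C/[N+:7]([O-:5])=[CH:4]/C1CC1`, N7 bears a methyl group and the positive formal charge. O5 is bonded to N7 and bears the negative formal charge. C4 is double-bonded to N7 and bears one hydrogen and a cyclopropyl group, a ring of three carbons attached directly to the reacting carbon.

What does the alkene carry? In `NC(=O)[CH:2]=[CH2:6]`, C2 and C6 are joined by the double bond. C2 bears one hydrogen and a primary amide group, attached through its carbonyl carbon. C6 is a methylene end, with two hydrogens and no other group.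

Which atoms become joined? C4-C6 forms, linking the carbon that bears the cyclopropyl group to the methylene end of the alkene. O5-C2 forms, linking the nitrone oxygen to the alkene carbon that bears the amide group. These are the two new sigma bonds between the molecules.

What becomes of the double bonds at the reacting atoms? C4-N7 drops to a single bond, and C6-C2 drops to a single bond. The carbonyl of the amide group, the methyl group and the cyclopropyl group are drawn the same on both sides.

What is new in the product? In `C[N:7]1[O:5][C@H:2](C(N)=O)[CH2:6][C@H:4]1C1CC1`, a five-membered ring of N7, O5, C2, C6 and C4 has closed, and the formal charges are gone. N7 is a neutral ring nitrogen that bears the methyl group. C4 and C2 are ring carbons drawn with defined configuration: C4 bears the cyclopropyl group and C2 the amide group, each with one hydrogen. C6 is a ring methylene.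

Both barriers are electronic energies in the gas phase, counted from the separated molecules, on geometries from B3LYP-D3(BJ)/def2-SVP. Between B3LYP-D3(BJ)/def2-SVP and ωB97M-V/def2-TZVP this step's barrier moves by +6.2 kcal/mol: from 2.2 kcal/mol to 8.4 kcal/mol. Of its class 299 steps are computed alike: for them that move has a median of +5.3 kcal/mol, and eight of ten lie between +4.1 kcal/mol and +6.8 kcal/mol: this step lies inside that span. The barrier at B3LYP-D3(BJ)/def2-SVP with the class's median added came within 1.5 kcal/mol of the barrier at ωB97M-V/def2-TZVP in eight of ten or more of these steps: allow for as much on a next step of the class. This step's own sum, 7.5 kcal/mol, misses its barrier at ωB97M-V/def2-TZVP by 0.9 kcal/mol: within the allowance; without the median added the miss is 6.2 kcal/mol; this step is one of the 299 steps counted.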